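In `O=[N+]([O-])c1cccc([C:7](/[CH:1]=[CH:4]\[CH3:5])=[O:8])c1>>O=[N+]([O-])c1cccc(/[C:7](=[CH:1]/[CH:4]=[CH2:5])[OH:8])c1` you have to make H5-O8 and break H5-C5. The step drawn here, read from left to right, is a [1,5] sigmatropic shift of hydrogen from a methyl group, cis to the carbonyl group, to the oxygen of an enone or enal, giving a dienol. What are you looking at on the left? It is a ketone: C7 carries the double bond to O8, a benzene ring with a nitro group meta to C7, and the chain of C1, C4 and C5. C1 and C4 are joined by a double bond, and each bears one hydrogen. C5 is the methyl carbon on C4, and H5 is one of its three hydrogens. Where does H5 go? It goes onto O8, the carbonyl oxygen. What else has to change in the bonds? C7-O8 drops to a single bond, and O8 now bears the former H5 as a hydroxyl group. C1-C7 rises to a double bond, C4-C1 drops to a single bond, and C5-C4 rises to a double bond, which leaves C5 as a methylene end with two hydrogens. On geometries from B3LYP-D3(BJ)/def2-SVP throughout: electronic energies in the gas phase, with barriers from the reactant at its lowest located minimum. At M06-2X/def2-TZVP this step's barrier is 29.3 kcal/mol, at ωB97M-V/def2-TZVP 30.3 kcal/mol: a move by +1.0 kcal/mol. Computed alike, 225 steps of its class show a median move of +0.5 kcal/mol; eight of ten are found in the span from +0.2 kcal/mol to +0.8 kcal/mol: this step lies over the upper end of that span. Take the barrier at M06-2X/def2-TZVP of a next step computed alike and add the median of its class; the barrier at ωB97M-V/def2-TZVP should lie within 0.3 kcal/mol of that: in the class itself that held for eight of ten or more of the steps. This step's own two misses: 1.0 kcal/mol with nothing added, 0.5 kcal/mol with the median added (29.8 kcal/mol against 30.3 kcal/mol); the second is outside the allowance. This step is itself among the 225 steps counted.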